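Question: which bonds change between the labelled atoms of this allyl sulfinate on its way to the sulfone, and how does the computed barrier of the step stand within its class?

In the reactant `CC(C)(C)[S@:5](=O)[O:4][CH2:9][CH:2]=[CH2:7]`, S5 carries a tert-butyl group, an unlabelled doubly bonded oxygen and O4, and O4 joins S5 to the methylene carbon C9. C9 is bonded to C2, and C2 is double-bonded to the terminal methylene carbon C7. In the product `CC(C)(C)[S@@:5](=O)([CH2:7][CH:2]=[CH2:9])=[O:4]`, S5 carries two doubly bonded oxygens, one of them O4, and is bonded to C7.

As drawn, from left to right, this step is a [2,3] rearrangement of an allyl sulfinate to an allyl sulfone.

C7-S5 forms at the alkene end of the allyl chain, and C9-O4 breaks at its other end. O4-S5 rises to a double bond. C7-C2 drops to a single bond, and C2-C9 rises to a double bond. C9 thereby becomes the terminal methylene carbon of the alkene, and C7 the methylene carbon on sulfur. At the saddle point, S5, O4, C9, C2 and C7 form a ring of five atoms.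

Each barrier stands above the reactant at its lowest located minimum; barriers are told in electronic energy, at B3LYP-D3(BJ)/def2-SVP; a solvent model enters by single points alone, on the geometries optimised in the gas phase.

For this step a barrier of 34.7 kcal/mol in the gas phase stands beside one of 32.7 kcal/mol in a conductor-like polarizable continuum model of toluene: the change of medium shifts the barrier by -2.0 kcal/mol.

Among the steps counted for the class, 96 in all, a median shift of -1.7 kcal/mol is found, and a span of -2.4 kcal/mol to -1.4 kcal/mol for eight of ten; this step, itself counted, lies within that span.

If a further step of this class is in question, its barrier in the gas phase less 1.7 kcal/mol stands for the one in the conductor-like model of toluene; the margin on that is 0.7 kcal/mol, the span's greatest distance from the median; the margin is on the shift alone, not on how true the continuum model is.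

Worked through for this step, 34.7 kcal/mol less 1.7 kcal/mol equals 33.0 kcal/mol; in the conductor-like model of toluene the calculation finds 32.7 kcal/mol; the two lie 0.3 kcal/mol apart, inside the margin; the barrier in the gas phase, left as it is, lies 2.0 kcal/mol from the value computed in the conductor-like model of toluene.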